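`C[CH:1]=[O:9].C=[C:2](C)[C:8](C)(O)[OH:7]`

In the aldehyde partner the carbonyl carbon C1 bears a methyl group and a hydrogen and is double-bonded to O9; in the diol partner the carbon C8 bears a methyl group and two hydroxy groups, one of them O7 with its hydrogen H7, and is joined to the alkene carbon C2, which carries a methyl group and a methylene end: `C[CH:1]=[O:9].C=[C:2](C)[C:8](C)(O)[OH:7]>>C[C:8](O)=[O:7].C=[C:2](C)[CH:1](C)[OH:9]`. A class here gathers steps in which the same bonds change; in this step a carbon-carbon bond forms, a hydrogen-oxygen bond forms, a carbon-carbon bond breaks, a hydrogen-oxygen bond breaks, a carbon-oxygen single bond becomes a double bond and a carbon-oxygen double bond becomes a single bond; its fellow members are steps that start from two molecules, from a public data set, recomputed here. In the steps of one class the same bonds change and the same ones share an atom; the members have at most 10 non-hydrogen atoms. The aldehyde is acetaldehyde. The diol carries both hydroxy groups on the same carbon, C8, and that carbon stands in the allylic position of an isopropenyl group attached through C2. C2 bears no hydrogen. At C2 the carbon skeleton is rearranged: C8-C2 breaks and C2-C1 forms, which places the isopropenyl group on C1. The hydrogen H7 changes oxygen in the same step: O7-H7 breaks and H7-O9 forms. C8-O7 rises to a double bond and C1-O9 drops to a single bond. At the saddle point the reacting atoms C1, C2, C8, O7, H7 and O9 form a ring of six atoms. The products are acetic acid, whose carbon C8 now bears the methyl group, the remaining hydroxy group and the doubly bonded O7, and an allylic secondary alcohol, whose carbon C1 now bears the methyl group, a hydrogen, the isopropenyl group and the hydroxy group made up of O9 and the former H7. Measured from the separated molecules, the two barriers share one level, B3LYP-D3(BJ)/def2-SVP, which also gave geometries and harmonic frequencies; each gas counts as ideal, 1 atm, 298.15 K; in this class two molecules meet at the saddle point. To the electronic barrier are added the changes in zero-point energy and thermal enthalpy and the entropy term, which is minus the temperature times the change in entropy. This step has an electronic barrier of 35.3 kcal/mol; in free energy it stands at 47.0 kcal/mol: a correction of +11.7 kcal/mol. At the saddle point the two partners travel and tumble as one body; the free motion that is lost shows in the entropy term, +13.5 kcal/mol by itself. 109 of this class's steps give a median correction of +10.8 kcal/mol; their middle four fifths span +9.4 kcal/mol to +12.7 kcal/mol; the step told here lies inside that range. The rule to carry over: electronic barrier plus 10.8 kcal/mol gives the barrier in free energy, within 1.9 kcal/mol for at least four in five counted steps. Checked on this step itself: 46.1 kcal/mol from the rule, 47.0 kcal/mol from the calculation, a distance of 0.9 kcal/mol, inside the margin. On the same geometries the more reliable ωB97M-V/def2-TZVP gives this step an electronic barrier of 45.6 kcal/mol.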